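`C1CC1/[CH:3]=[CH:2]/[CH:7]=[CH2:6].C[N:5]=[O:4]`

Student: How high is the barrier of this cycloaddition, and how does the answer depend on the level at which I ask?

Tutor: Start with the bonds. Two new bonds are needed: C3-N5 forms and C6-O4 forms. None of the bonds breaks outright. The reactants are the diene `C1CC1/[CH:3]=[CH:2]/[CH:7]=[CH2:6]`, which carries a cyclopropyl group on C3, and the nitroso compound `C[N:5]=[O:4]`, which carries a methyl group on N5. Follow the diene chain: C3-C2 drops to a single bond, and C7-C6 drops to a single bond as well, while the bond in the middle, C2-C7, rises to a double bond. In the nitroso partner, N5-O4 drops to a single bond. Write that out and you have the product `C[N:5]1[C@@H:3](C2CC2)[CH:2]=[CH:7][CH2:6][O:4]1`, in which nitrogen and oxygen stand next to each other in the new heterocycle and C3 has become a stereocentre that still bears the cyclopropyl group.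

At the saddle point the reacting atoms C3, C2, C7, C6, O4 and N5 form a ring of six atoms, and the approach that was located is the endo one. The saddle point and the minima on both sides were optimised at B3LYP-D3(BJ)/def2-SVP in the gas phase. Every other level here is a single point on those structures.

Now your question splits into two. How high is the barrier at the level of the geometries, and what does each of the other levels make of it? By how much does each of them differ from the geometry's own level?

A convention before any energy: what follows is electronic energy at B3LYP-D3(BJ)/def2-SVP in the gas phase wherever nothing else is named, with each barrier counted from the separated molecules.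

For the climb to this saddle point the calculation finds a 4.1 kcal/mol barrier in electronic energy above the separated molecules at B3LYP-D3(BJ)/def2-SVP in the gas phase. Next in the order of names comes an 11.7 kcal/mol barrier in electronic energy above the separated molecules at B3LYP/6-31G(d)//B3LYP-D3(BJ)/def2-SVP in the gas phase. Keeping that basis set, the following level yields a 9.1 kcal/mol barrier in electronic energy above the separated molecules at M06-2X/6-31G(d)//B3LYP-D3(BJ)/def2-SVP in the gas phase. Back on the basis set of the geometries, one obtains a 3.1 kcal/mol barrier in electronic energy above the separated molecules at PBE0-D3(BJ)/def2-SVP//B3LYP-D3(BJ)/def2-SVP in the gas phase. The remaining single point has a 12.5 kcal/mol barrier in electronic energy above the separated molecules at ωB97X-D/def2-TZVP//B3LYP-D3(BJ)/def2-SVP in the gas phase.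

Now the shifts, in the same order of levels. In electronic energy in the gas phase, the change from B3LYP-D3(BJ)/def2-SVP to B3LYP/6-31G(d)//B3LYP-D3(BJ)/def2-SVP raises the barrier, counted from the separated molecules, by 7.6 kcal/mol. In electronic energy in the gas phase, the change from B3LYP-D3(BJ)/def2-SVP to M06-2X/6-31G(d)//B3LYP-D3(BJ)/def2-SVP raises the barrier, counted from the separated molecules, by 5.1 kcal/mol. In electronic energy in the gas phase, the change from B3LYP-D3(BJ)/def2-SVP to PBE0-D3(BJ)/def2-SVP//B3LYP-D3(BJ)/def2-SVP moves the barrier, counted from the separated molecules, by 1.0 kcal/mol, which counts as about the same. In electronic energy in the gas phase, the change from B3LYP-D3(BJ)/def2-SVP to ωB97X-D/def2-TZVP//B3LYP-D3(BJ)/def2-SVP raises the barrier, counted from the separated molecules, by 8.5 kcal/mol.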